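`Cc1ccc([N:1]=[N+:2]=[N-:5])cc1.C/[CH:3]=[CH:4]/C=O`

Two bonds have to be made: N1-C4 forms and N5-C3 forms. They join the azide `Cc1ccc([N:1]=[N+:2]=[N-:5])cc1` to the alkene carbons of `C/[CH:3]=[CH:4]/C=O`, and nothing drawn has to break. N1 carries the tolyl ring, N5 is the terminal nitrogen, C3 carries the methyl group and C4 the aldehyde group.

What does the drawing of the product `Cc1ccc([N:1]2[N:2]=[N:5][C@@H:3](C)[C@@H:4]2C=O)cc1` show beyond the new bonds? C4-C3 drops to a single bond, and so does N1-N2. The atoms N1, N2, N5, C3 and C4 now stand in one ring.

What shape does the passage take? At the saddle point the reacting atoms form a ring of five atoms, and the aldehyde's carbonyl group is s-trans to the reacting double bond beside it. The saddle point and the minima on both sides were optimised at B3LYP-D3(BJ)/def2-SVP; every further level is evaluated on those geometries.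

How high is the barrier, and what does the step give back? A convention comes before any energy: barriers are counted from the separated molecules; unless something else is named they are given in electronic energy, in the gas phase, at B3LYP-D3(BJ)/def2-SVP. For the geometries' own level the calculation finds a barrier in electronic energy above the separated molecules at B3LYP-D3(BJ)/def2-SVP in the gas phase that comes to 13.0 kcal/mol. Beside it stands a reaction energy in electronic energy between the separate, relaxed molecules of the two sides at B3LYP-D3(BJ)/def2-SVP in the gas phase that comes to -22.9 kcal/mol.

What does the dispersion term contribute? On the same geometries, the level that lacks the term has a barrier in electronic energy above the separated molecules at B3LYP/def2-SVP//B3LYP-D3(BJ)/def2-SVP in the gas phase that comes to 20.8 kcal/mol. Seen from the other side, at B3LYP-D3(BJ)/def2-SVP, in electronic energy, the D3(BJ) dispersion term lowers the barrier, counted from the separated molecules, by 7.8 kcal/mol.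

What does the second basis set give under the same name? On those geometries comes a barrier in electronic energy above the separated molecules at B3LYP-D3(BJ)/def2-TZVP//B3LYP-D3(BJ)/def2-SVP in the gas phase that comes to 17.5 kcal/mol, and set against B3LYP-D3(BJ)/def2-SVP, B3LYP-D3(BJ)/def2-TZVP//B3LYP-D3(BJ)/def2-SVP raises the barrier, counted from the separated molecules, by 4.5 kcal/mol, both in electronic energy in the gas phase. The reaction energy here is a reaction energy in electronic energy between the separate, relaxed molecules of the two sides at B3LYP-D3(BJ)/def2-TZVP//B3LYP-D3(BJ)/def2-SVP in the gas phase that comes to -16.4 kcal/mol.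

And with the next name in the series? The result is a barrier in electronic energy above the separated molecules at PBE0-D3(BJ)/def2-TZVP//B3LYP-D3(BJ)/def2-SVP in the gas phase that comes to 16.3 kcal/mol. For the shift, set against B3LYP-D3(BJ)/def2-SVP, PBE0-D3(BJ)/def2-TZVP//B3LYP-D3(BJ)/def2-SVP raises the barrier, counted from the separated molecules, by 3.3 kcal/mol, both in electronic energy in the gas phase. The two sides are separated by a reaction energy in electronic energy between the separate, relaxed molecules of the two sides at PBE0-D3(BJ)/def2-TZVP//B3LYP-D3(BJ)/def2-SVP in the gas phase that comes to -25.8 kcal/mol.

What of the last pair of levels? On the same geometries, one of them has a barrier in electronic energy above the separated molecules at ωB97X-D/def2-SVP//B3LYP-D3(BJ)/def2-SVP in the gas phase that comes to 17.0 kcal/mol, and set against B3LYP-D3(BJ)/def2-SVP, ωB97X-D/def2-SVP//B3LYP-D3(BJ)/def2-SVP raises the barrier, counted from the separated molecules, by 4.0 kcal/mol, both in electronic energy in the gas phase. The other has a barrier in electronic energy above the separated molecules at ωB97X-D/def2-TZVP//B3LYP-D3(BJ)/def2-SVP in the gas phase that comes to 21.7 kcal/mol, and set against B3LYP-D3(BJ)/def2-SVP, ωB97X-D/def2-TZVP//B3LYP-D3(BJ)/def2-SVP raises the barrier, counted from the separated molecules, by 8.7 kcal/mol, both in electronic energy in the gas phase.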